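Start with the drawing: `Fc1cc(F)cc([C@H:3]([CH:2]=[CH2:9])[O:7][C:5](C(F)(F)F)=[NH:8])c1>>Fc1cc(F)cc(/[CH:3]=[CH:2]\[CH2:9][NH:8][C:5](C(F)(F)F)=[O:7])c1`. C3 carries the difluorophenyl ring, O7 and the vinyl carbons C2 and C9. C5 carries the trifluoromethyl group and is joined to O7 and to N8, which bears one hydrogen. Reading across the arrow, N8-C9 is a new bond and O7-C3 breaks. C5-O7 and C3-C2 each rise to a double bond, while N8-C5 and C2-C9 each drop to a single bond.

As drawn, from left to right, this step is a [3,3]-sigmatropic rearrangement of an allylic imidate to an amide (the Overman type).

In the computed saddle point the reacting atoms form a ring of six atoms, in a chair.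

What should the groups do to the climb? The forecaster reasoned that the ring on C3 would ease the loosening of the bond to oxygen. It thought that the trifluoromethyl group would make N8 less eager to attack C9. That effect was expected to offset part of the help from the ring. For the overall energy change, the forecaster expected the swap of imidate for amide to carry the step downhill. It reasoned that conjugation between the new double bond and the ring would add to this. The cis geometry was expected to twist that conjugation and give some of the gain back.

Now for the numbers. Unless something else is named, barriers are counted from the reactant at its lowest located minimum and given in electronic energy, in the gas phase, at ωB97M-V/def2-TZVP//B3LYP-D3(BJ)/def2-SVP. On that footing the calculation gives a barrier of 36.8 kcal/mol in electronic energy above the reactant at its lowest located minimum at ωB97M-V/def2-TZVP//B3LYP-D3(BJ)/def2-SVP in the gas phase. The blind forecast of 27.0 kcal/mol for the barrier in electronic energy above the reactant at its lowest located minimum at ωB97M-V/def2-TZVP//B3LYP-D3(BJ)/def2-SVP in the gas phase proved 9.8 kcal/mol too low.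

A chemist planning a reaction will meet other versions of this figure. Zero-point energy is the vibrational energy that a molecule keeps even at absolute zero. Including it brings us to a barrier of 35.8 kcal/mol in electronic energy with zero-point energy above the reactant at its lowest located minimum at ωB97M-V/def2-TZVP//B3LYP-D3(BJ)/def2-SVP in the gas phase. Enthalpy comes next, with a barrier of 35.3 kcal/mol in enthalpy above the reactant at its lowest located minimum at ωB97M-V/def2-TZVP//B3LYP-D3(BJ)/def2-SVP in the gas phase. Free energy offers a barrier of 37.5 kcal/mol in free energy (harmonic, 1 atm) above the reactant at its lowest located minimum at ωB97M-V/def2-TZVP//B3LYP-D3(BJ)/def2-SVP in the gas phase. Another treatment of the low modes yields a barrier of 36.8 kcal/mol in free energy (low modes after Grimme, 1 atm) above the reactant at its lowest located minimum at ωB97M-V/def2-TZVP//B3LYP-D3(BJ)/def2-SVP in the gas phase. Changing the standard state, the harmonic route has a barrier of 37.5 kcal/mol in free energy (harmonic, 1 M) above the reactant at its lowest located minimum at ωB97M-V/def2-TZVP//B3LYP-D3(BJ)/def2-SVP in the gas phase. The low-mode route there has a barrier of 36.8 kcal/mol in free energy (low modes after Grimme, 1 M) above the reactant at its lowest located minimum at ωB97M-V/def2-TZVP//B3LYP-D3(BJ)/def2-SVP in the gas phase.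

The method is the other thing to vary, and keeping the structures of the saddle point and of the minima on both sides as B3LYP-D3(BJ)/def2-SVP gave them, the barrier in electronic energy above the reactant at its lowest located minimum in the gas phase is 30.2 kcal/mol at B3LYP-D3(BJ)/def2-SVP, 38.3 kcal/mol at M06-2X/def2-TZVP, 33.8 kcal/mol at PBE0-D3(BJ)/def2-TZVP, 35.4 kcal/mol at ωB97X-D/6-311+G(d,p) and 36.8 kcal/mol at ωB97M-V/def2-TZVP. Taken one at a time, going from B3LYP-D3(BJ)/def2-SVP to M06-2X/def2-TZVP//B3LYP-D3(BJ)/def2-SVP, in electronic energy in the gas phase, raises the barrier, counted from the reactant at its lowest located minimum, by 8.1 kcal/mol. Likewise, going from B3LYP-D3(BJ)/def2-SVP to PBE0-D3(BJ)/def2-TZVP//B3LYP-D3(BJ)/def2-SVP, in electronic energy in the gas phase, raises the barrier, counted from the reactant at its lowest located minimum, by 3.6 kcal/mol. Finally, going from B3LYP-D3(BJ)/def2-SVP to ωB97X-D/6-311+G(d,p)//B3LYP-D3(BJ)/def2-SVP, in electronic energy in the gas phase, raises the barrier, counted from the reactant at its lowest located minimum, by 5.2 kcal/mol.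

That leaves the product. The step has a reaction energy that comes to -17.6 kcal/mol in electronic energy between the reactant and the product, each at its lowest located minimum at ωB97M-V/def2-TZVP//B3LYP-D3(BJ)/def2-SVP in the gas phase. The blind forecast of -17.0 kcal/mol for the reaction energy in electronic energy between the reactant and the product, each at its lowest located minimum at ωB97M-V/def2-TZVP//B3LYP-D3(BJ)/def2-SVP in the gas phase proved 0.6 kcal/mol too high, which counts as a hit. The path shows a reaction energy that comes to -17.8 kcal/mol in electronic energy between the minima at the two ends of the path at ωB97M-V/def2-TZVP//B3LYP-D3(BJ)/def2-SVP in the gas phase. The geometry's method shows a reaction energy that comes to -22.0 kcal/mol in electronic energy between the minima at the two ends of the path at B3LYP-D3(BJ)/def2-SVP in the gas phase.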